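The forecaster could see the two drawn reactants, the two drawn products and the list of bonds that change; it could see no energy, no length and no bond order from the calculation. The reaction is `C[CH:8](C)[C:3](=O)[NH2:4].[O:6]=[CH2:5]>>C[CH:8](C)[CH2:5][OH:6].O=[C:3]=[NH:4]`. To fix the names, partner A is `C[CH:8](C)[C:3]([NH2:4])=O`, which bears H4, C3, N4 and C8, and partner B is `[CH2:5]=[O:6]`, which bears C5 and O6. Read off the drawings, the amide carries an isopropyl group whose central carbon is C8, joined to the carbonyl carbon C3, and C3 is joined to the nitrogen N4, which bears H4. In the products C8 is attached to C5 and the former H4 to O6. Two bonds form, C8-C5 and O6-H4, and two bonds break, C8-C3 and H4-N4. The atoms H4, N4, C3, C8, C5 and O6 close a ring of six at the transition state. What remains of the amide is `N=C=O`, and the aldehyde ends as the alcohol `CC(C)CO`.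

From these drawings the forecaster pictured a group transfer around that ring, with a saturated carbon as the migrating group at one end and a hydrogen at the other. The forecaster reasoned that moving an alkyl carbon in this way should be costly, since a carbon-carbon bond would have to be given up while C8 bridges two carbonyl carbons in a tight ring. It thought that the secondary nature of C8 should ease the migration somewhat, but it expected the loss of the amide's stabilisation to keep the cost up. The barrier was therefore expected to lie above that of ene reactions that transfer hydrogen. For the geometry, the forecaster argued that the new carbon-carbon bond should still be long at the saddle point, since it expected carbon-carbon bond formation to trail the hydrogen shift. The hydrogen was expected to sit about midway between nitrogen and oxygen, so that O6-H4 should have an intermediate length. The forecaster judged that the two sides of the reaction should differ little in energy, and it concluded that the transition state should be central.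

The geometry comes first. The optimised saddle point has C8-C5 measuring 2.17 Å at the transition state, against C8-C5 measuring 1.54 Å at the product end of the path. On this carbon-carbon distance, the blind forecast of 2.20 Å for C8-C5 at the transition state was 0.03 Å too long, which counts as a hit. The bond that C8 gives up is found with C8-C3 measuring 1.53 Å at the reactant end of the path and with C8-C3 measuring 2.16 Å at the transition state. The hydrogen is the next thing to locate. In the same structure the calculation finds O6-H4 measuring 1.14 Å and H4-N4 measuring 1.35 Å. The forecast of 1.25 Å for O6-H4 was 0.11 Å too long, which counts as a hit.

How far each bond has come is a matter of bond order; bond orders are Wiberg bond orders in the IAO basis and charges are IAO charges, at B3LYP-D3(BJ)/def2-SVP. For the two bonds at carbon, C8-C5 has made 43% of its change in bond order at the transition state, and C8-C3 has made 61% of its change in bond order. For the two bonds at hydrogen, O6-H4 has made 57% of its change in bond order, and H4-N4 has made 59% of its change in bond order. The ring as a whole can be put in one figure: on average the four forming and breaking bonds stand at 55% of their change in bond order. As to where the saddle point lies along the path, the blind forecast that the transition state would be central holds: this is a central transition state.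

The energies remain. For these, what follows is electronic energy at ωB97M-V/def2-TZVP on geometries from B3LYP-D3(BJ)/def2-SVP in the gas phase wherever nothing else is named, with each barrier counted from the separated molecules. The two sides of the reaction are separated by a reaction energy in electronic energy between the separate, relaxed molecules of the two sides at ωB97M-V/def2-TZVP//B3LYP-D3(BJ)/def2-SVP in the gas phase that comes to -1.8 kcal/mol. The cost of reaching the saddle point can be split between the two molecules: the 98.0 kcal/mol of electronic energy to distort partner A, the 12.7 kcal/mol of electronic energy to distort partner B and the electronic interaction energy of -44.1 kcal/mol between them add up to the barrier of 66.6 kcal/mol in electronic energy above the separated molecules at B3LYP-D3(BJ)/def2-SVP in the gas phase. Of the two shares of distortion, the electronic distortion energy of partner B at B3LYP-D3(BJ)/def2-SVP in the gas phase, 12.7 kcal/mol, is smaller than that of partner A, 98.0 kcal/mol. With the single-point energy on the same geometry the climb comes out as a 75.0 kcal/mol barrier in electronic energy above the separated molecules at ωB97M-V/def2-TZVP//B3LYP-D3(BJ)/def2-SVP in the gas phase. Against that figure, the blind forecast of 52.0 kcal/mol for the barrier in electronic energy above the separated molecules at ωB97M-V/def2-TZVP//B3LYP-D3(BJ)/def2-SVP in the gas phase was 23.0 kcal/mol too low.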